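Which bonds change in the step `C[C@H]1[C@H](C=O)[C@@H:8]2[C:5](=O)[O:6][C@H:7]1[CH:9]=[CH:2]2>>O=[C:5]=[O:6].C[C@H]1[C@H](C=O)[CH:8]=[CH:2][CH:9]=[CH:7]1`, and how high is its barrier? As drawn, from left to right, this step is a retro-Diels-Alder loss of carbon dioxide from the bicyclic adduct of a 2-pyrone and an alkene. Two bonds have to break, C8-C5 and C7-O6, and no bond forms between atoms that are unbonded in the reactant. In the reactant, C8 and C7 are the bridgeheads of a bicyclic skeleton with three bridges: C5 with O6, C2 with C9, and two saturated carbons. C5 is a carbonyl carbon bonded to C8 and O6, and O6 is bonded to C7, which makes that bridge a cyclic ester. C8 carries one hydrogen and is bonded to the ring carbon bearing the formyl group. C7 carries one hydrogen and is bonded to the ring carbon bearing the methyl group. The drawn double bond of the reactant lies between C2 and C9, and C2-C9 drops to a single bond. C8-C2 rises to a double bond, and so does C9-C7, which gives a conjugated diene in a six-membered ring. O6-C5 rises to a double bond, and C5 ends up between two oxygens in carbon dioxide. Barriers are heights above the reactant at its lowest located minimum; no structure was relaxed in a solvent model: each such model acts on the gas-phase geometries as they are; barriers are told in electronic energy, at B3LYP-D3(BJ)/def2-SVP. The barrier of this step is 31.4 kcal/mol in the gas phase, 30.4 kcal/mol in a conductor-like polarizable continuum model of toluene, a shift of -1.0 kcal/mol with the change of medium. Among the steps counted for the class, 400 in all, the shifts centre on a median of -0.9 kcal/mol, with eight of ten inside -1.2 kcal/mol to -0.3 kcal/mol; this step belongs to those counted and lies within that span. With a further step of the class in view, the barrier in the conductor-like model of toluene is estimated as the one in the gas phase less 0.9 kcal/mol, plus or minus 0.6 kcal/mol (so far does the span reach from its median); that margin is on the change of medium alone; the margin of this class is larger than half of its median shift (0.6 kcal/mol against 0.9 kcal/mol): in eight of ten counted steps the barrier shifts the same way, by -1.2 kcal/mol at one end and -0.3 kcal/mol at the other. With this step's own numbers the rule reads 31.4 kcal/mol less 0.9 kcal/mol, or 30.5 kcal/mol; computed in the conductor-like model of toluene, the barrier is 30.4 kcal/mol, and that leaves 0.1 kcal/mol, inside the margin; without the 0.9 kcal/mol of the rule the gap is 1.0 kcal/mol.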